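In the drawing `c1cc[c:7]([O:8]/[CH:3]=[N:6]/c2cccnc2)cc1>>c1cc[c:7]([N:6](c2cccnc2)[CH:3]=[O:8])cc1`, the left side carries a phenyl ring on O8, joined through its ring carbon C7, and a pyridine ring on N6, joined through a ring carbon that stands one carbon away from the ring nitrogen. Between O8 and N6 lies C3, a carbon with one hydrogen on it, bonded to O8 by a single bond and to N6 by a double bond. Both ring carbons next to C7 carry hydrogen, and the phenyl ring holds no other group. The pyridine ring has no further group either, and its ring nitrogen is bonded to none of the reacting atoms. C7-N6 forms and C7-O8 breaks, which carries the phenyl ring from O8 to N6. Over the same atoms, O8-C3 rises to a double bond and C3-N6 drops to a single bond. The new molecule is a formamide: N6 has three carbons on it, namely C3, C7 and the pyridine ring carbon, and O8 is a carbonyl oxygen with C3 as its one partner.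

Of this reaction's class 54 reactions are computed by us and summarised on a card (the numbers of one class's reactions, counted together); each is, as drawn, a Chapman rearrangement; without exception they start from an imidate with an aromatic ring on its oxygen and a carbon group on its nitrogen. Energies are electronic energies at ωB97M-V/def2-TZVP//B3LYP-D3(BJ)/def2-SVP in the gas phase; a barrier counts from the minimum at the reactant end of the path. The card's barriers: median 44.4 kcal/mol; eight in ten from 39.5 kcal/mol to 46.8 kcal/mol. Estimating each member by the median of all the others gives a mean absolute error of 2.8 kcal/mol, and 39% of the members come out within two kcal/mol. For this reaction, left out of the count, the card says 44.3 kcal/mol. The calculation on this reaction itself puts the barrier at 46.6 kcal/mol. This reaction's barrier falls inside the span of eight of ten of the card's barriers. The estimate missed by 2.3 kcal/mol, too low; that is about as large as the card's mean error of 2.8 kcal/mol. At the saddle point, C7-N6: between 1.80 Å and 1.93 Å in eight of ten of the card's reactions, 1.89 Å by the card's estimate, 1.93 Å in the calculation; C7-O8: between 1.68 Å and 1.82 Å in eight of ten of the card's reactions, 1.77 Å by the card's estimate, 1.82 Å in the calculation.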